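`C1COC(C[CH:2]=[O+:4][BH3-:6])O1`

Carbon C2 of `C1COC(C[CH:2]=[O+:4][BH3-:6])O1>>C1COC(C[CH2:2][O:4][BH2:6])O1` bears one hydrogen and a methylene group, and that methylene joins it to the acetal carbon of a five-membered ring with two oxygens; its carbonyl oxygen O4 is bound to boron B6, which carries three hydrogens, H6 among them. The step drawn here, read from left to right, is a hydride shift from boron to carbon in the Lewis adduct of a borane and a carbonyl compound. The reactant is an aldehyde bound through its oxygen to borane, drawn with a formal positive charge on O4 and a formal negative charge on B6. H6 passes from B6 to C2: the B6-H6 bond breaks and the H6-C2 bond forms. The C2-O4 double bond drops to a single bond. The product is an alkoxyborane, in which C2 is a methylene carbon bound to O4 and B6 bears two hydrogens, with no formal charge on O4 or B6. The level is B3LYP-D3(BJ)/def2-SVP throughout, and the kind of energy is electronic; no structure was relaxed in a solvent model: each such model acts on the gas-phase geometries as they are; a barrier is counted from the reactant at its lowest located minimum. In the gas phase this step's barrier is 15.1 kcal/mol; in a conductor-like polarizable continuum model of toluene it is 16.8 kcal/mol; that makes a shift of +1.7 kcal/mol. Looking at all 257 counted steps of this class, eight of ten shifts lie from +1.1 kcal/mol to +1.9 kcal/mol, around a median of +1.5 kcal/mol; this step belongs to those counted and lies within that span. Should a further step of the class come up, the barrier in the conductor-like model of toluene is estimated as the one in the gas phase plus 1.5 kcal/mol; that estimate has a margin of 0.4 kcal/mol, the farthest that the span runs from its median; the margin is as wide as the shift scatters in the class and says nothing of a model's accuracy. This step's barrier by the rule is 15.1 kcal/mol plus 1.5 kcal/mol, which is 16.6 kcal/mol; the barrier computed in the conductor-like model of toluene is 16.8 kcal/mol, and that leaves 0.2 kcal/mol, inside the margin; had nothing been added, 1.7 kcal/mol would lie between the two.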